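`C[C:5]1=[N+:4]([O-:8])CCC1.CS[C:1]#[C:7]C`

Five atoms make up the ring in which the bonds change: C5, N4 and O8 from one partner, C1 and C7 from the other. The reaction as drawn is `C[C:5]1=[N+:4]([O-:8])CCC1.CS[C:1]#[C:7]C>>CS[C:1]1=[C:7](C)[O:8][N:4]2CCC[C@:5]21C`. The step drawn here, read from left to right, is a 1,3-dipolar cycloaddition of a nitrone to an alkyne. In `C[C:5]1=[N+:4]([O-:8])CCC1`, C5 and N4 belong to a five-membered ring and share a double bond; C5 bears a methyl group, N4 carries the positive formal charge and O8, bonded to N4, carries the negative one. In `C[C:7]#[C:1]SC`, C1 and C7 share a triple bond, with a methylthio group on C1 and a methyl group on C7. Two bonds form, C5-C1 and O8-C7: C5 meets the carbon that bears sulfur, and O8 meets the carbon that bears the methyl group. C5-N4 drops to a single bond. C1-C7, drawn triple in the alkyne, is drawn double in `CS[C:1]1=[C:7](C)[O:8][N:4]2CCC[C@@:5]12C`. That structure holds two five-membered rings that share C5-N4, and C5 is bonded there to N4, C1, its methyl group and a ring methylene group.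

The level is B3LYP-D3(BJ)/def2-SVP in the gas phase, the energies are given in electronic energy and a barrier is counted from the complex of the two partners, unless something else is named. Bond orders are Wiberg bond orders in the IAO basis. The pairs of atoms to watch are C5 with C1 and O8 with C7. At 1% of the stretch of the path in which the bonds change, the electronic energy at B3LYP-D3(BJ)/def2-SVP in the gas phase is 8.1 kcal/mol above the complex of the two partners, with C5-C1 at 2.71 Å (bond order 0.05), O8-C7 at 2.49 Å (0.07).

How high is the transition state for closing C5-C1 and O8-C7? The calculation gives a 16.3 kcal/mol barrier in electronic energy above the complex of the two partners at B3LYP-D3(BJ)/def2-SVP in the gas phase; beside it stands an 18.4 kcal/mol barrier in electronic energy above the complex of the two partners at ωB97M-V/def2-TZVP//B3LYP-D3(BJ)/def2-SVP in the gas phase. Where does this transition state lie on the path? The transition state is reached at 36% of the stretch of the path in which the bonds change. How far have C5-C1 and O8-C7 come at that point? The two forming bonds have made 31% of their change in bond order at the transition state, on average: by that measure (under 40% early, over 60% late) it is early; where it lies on the way, in per cent of the stretch, is another measure. Which of the two new bonds has come further there? At the transition state, O8-C7 and C5-C1 are about equally far along. Do the two bonds change together or one after the other? Along the path C5-C1 and O8-C7 change together. C5-C1 is half changed at 47% of the stretch of the path in which the bonds change, and O8-C7 is half changed at 48% of that stretch. The path runs in one stage.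

The pairs C5 with C1 and O8 with C7 are the ones to read again on the far side of the transition state. At 97% of the stretch of the path in which the bonds change, the electronic energy at B3LYP-D3(BJ)/def2-SVP in the gas phase is 27.3 kcal/mol below the complex of the two partners, with C5-C1 at 1.56 Å (bond order 0.94), O8-C7 at 1.40 Å (1.00). At 97% of that stretch the path is not yet at its end: the energy there lies 10.4 kcal/mol above the minimum at the product end of the path. The step has a reaction energy that comes to -37.7 kcal/mol in electronic energy between the minima at the two ends of the path at B3LYP-D3(BJ)/def2-SVP in the gas phase.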